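The groups on and next to the reacting atoms can be read straight off the drawing: `F[C:6](=[CH2:2])[CH:7]=[O:1].C1C[CH:3]=[CH:4]O1>>F[C:6]1=[CH:7][O:1][C@H:3]2CCO[C@H:4]2[CH2:2]1`. As drawn, from left to right, this step is a hetero-Diels-Alder reaction of a heterodiene with an alkene. The heterodiene is `[CH2:2]=[C:6](F)[CH:7]=[O:1]`, an aldehyde with three carbons in its chain. Its four-atom run is C2, C6, C7 and O1. C2 is a methylene end, C6 carries the fluorine and is joined to the aldehyde carbon C7, and C7 carries one hydrogen and the double-bonded oxygen O1. The alkene is `[CH:3]1=[CH:4]OCC1`, a five-membered ring that holds one oxygen and the carbon-carbon double bond C4-C3. Each alkene carbon carries one hydrogen. C4 is bonded directly to the ring oxygen, and C3 is bonded to a ring methylene group, so the two ends of the double bond differ. Two bonds form. The methylene end C2 bonds to C4, the alkene carbon next to the ring oxygen, and C2-C4 is a new bond. The aldehyde oxygen O1 bonds to C3, and O1-C3 is a new bond. Inside the heterodiene, C2-C6 drops to a single bond, C7-O1 drops to a single bond, and C6-C7 rises to a double bond. In the alkene, C4-C3 drops to a single bond. The product, `F[C:6]1=[CH:7][O:1][C@H:3]2CCO[C@H:4]2[CH2:2]1`, has a new six-membered ring of C2, C6, C7, O1, C3 and C4, fused to the old five-membered ring along C4-C3. C3 now bears O1 and C4 now bears C2, each keeping its hydrogen, and both are stereocentres as drawn. The fluorine stands on the new double bond. On geometries from B3LYP-D3(BJ)/def2-SVP throughout: electronic energies in the gas phase, with barriers from the separated molecules. 26.0 kcal/mol at M06-2X/def2-TZVP, 26.9 kcal/mol at ωB97M-V/def2-TZVP: this step's barrier moves by +0.9 kcal/mol between the two. Over 153 steps of the class, computed alike, that change has a median of +0.4 kcal/mol; its middle eight tenths run from 0.0 kcal/mol to +0.8 kcal/mol: this step lies over the upper end of that span. The class's median move, +0.4 kcal/mol, is small: what counts on a next step of this class computed alike is the allowance: the barrier at M06-2X/def2-TZVP with the median added came within 0.4 kcal/mol of the barrier at ωB97M-V/def2-TZVP in eight of ten or more of these steps. This step's own sum, 26.4 kcal/mol, misses its barrier at ωB97M-V/def2-TZVP by 0.5 kcal/mol: more than the allowance; without the median added the miss is 0.9 kcal/mol; this step is one of the 153 steps counted.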